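`C/[N:7]=[CH:8]/[C:9](Cl)=[C:4](C)[CH3:5]`

Around the reacting atoms: N7 carries a methyl group and a lone pair and is double-bonded to C8, which bears one hydrogen. C8 is joined to C9, which carries a chlorine and is double-bonded to C4. C4 holds two methyl groups, one of them the labelled C5 with H5 on it. The reaction as drawn: `C/[N:7]=[CH:8]/[C:9](Cl)=[C:4](C)[CH3:5]>>C[NH:7]/[CH:8]=[C:9](/Cl)[C:4](C)=[CH2:5]`. As drawn, from left to right, this step is a [1,5] sigmatropic shift of hydrogen from a methyl group, cis to the imine carbon and facing the lone pair of nitrogen, to the nitrogen of a 1-azadiene, giving a dienamine. The H5-C5 bond breaks and the H5-N7 bond forms, with N7 and C5 at the two ends of the chain N7, C8, C9, C4, C5. Along that chain C8-N7 drops to a single bond, C9-C8 rises to a double bond, C4-C9 drops to a single bond and C5-C4 rises to a double bond. New in the product `[CH2:5]=[C:4](C)/[C:9](Cl)=[CH:8]\[NH:7]C`: N7 is an amine nitrogen bearing the former H5, and C5 is a methylene end on C4. The two barriers told here count from the reactant at its lowest located minimum; in this class one molecule passes through the saddle point; all at B3LYP-D3(BJ)/def2-SVP, geometries and harmonic frequencies too, as an ideal gas at 298.15 K and 1 atm. To the electronic barrier are added the changes in zero-point energy and thermal enthalpy and the entropy term, which is minus the temperature times the change in entropy. A correction of -1.8 kcal/mol leads from this step's barrier of 26.2 kcal/mol in electronic energy to 24.4 kcal/mol in free energy. In the 193 steps counted for this class the median correction is -1.8 kcal/mol, four in five from -2.2 kcal/mol to -1.2 kcal/mol; this step's correction lies inside that range. An estimate for a further step of the class: its electronic barrier with 1.8 kcal/mol taken off, give or take 0.6 kcal/mol; at least four counted steps in five bear that out. Checked on this step itself: 24.4 kcal/mol from the rule, 24.4 kcal/mol from the calculation, a distance of 0.0 kcal/mol, inside the margin.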